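A: On seeing `CC(C)(C)[C:7]1=[CH:3][C@H:1](C)[S:6](=O)(=O)[CH2:2]1>>CC(C)(C)[C:7](/[CH:3]=[CH:1]\C)=[CH2:2].O=[S:6]=O`, the forecaster reasoned that the ring would give up sulfur dioxide in one concerted event, and that the four carbons left behind would relax into a conjugated diene. The step drawn here, read from left to right, is a cheletropic loss of sulfur dioxide from a 3-sulfolene to a diene.

B: Before we go on, what can be read off the drawing itself?

A: The ring has five atoms. S6 carries two oxygens and is bonded to C1 and C2. C1 bears a methyl group, C7 bears the tert-butyl group, and C2 is a methylene end. C3 and C7 share the ring double bond.

B: And the bonds that have to change?

A: C1-S6 and C2-S6 break. C1-C3 rises to a double bond, C7-C2 rises to a double bond, and C3-C7 drops to a single bond. S6 leaves with both its oxygens. The methyl group stays on C1, the tert-butyl group stays on C7, and the diene runs C2, C7, C3, C1.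

B: Did the forecaster treat the two breaking bonds alike?

A: The forecaster reasoned that a secondary carbon with a methyl group should accommodate partial radical or carbanionic character better than the methylene carbon; it was mistaken about carbanionic character, since a methyl group stabilises a radical but ordinarily destabilises a carbanion. It expected C1-S6 to be the weaker bond and to stretch considerably further than C2-S6.

B: How would that look at the transition state?

A: The forecaster pictured both bonds stretched with the diene still unfinished. It concluded that the transition state would be central.

B: And the height of the climb?

A: The forecaster reasoned that the gain from fragmentation would help the barrier; it thought the methyl group on C1 would help as well.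

B: Then to the calculation. Where do the two bonds start?

A: The optimised ring has a C1-S6 distance of 1.85 Å at the reactant end of the path and a C2-S6 distance of 1.83 Å.

B: And at the saddle point, on the methyl side?

A: The optimised structure there has a C1-S6 distance of 2.50 Å at the transition state. The forecast of 2.55 Å for C1-S6 is 0.05 Å longer than the calculated value and counts as a hit.

B: The methylene side?

A: The same structure shows a C2-S6 distance of 2.24 Å. The forecast of 2.25 Å for C2-S6 is 0.01 Å longer than the calculated value and counts as a hit.

B: What do the bond orders add to those distances?

A: Charges are IAO charges and bond orders are Wiberg bond orders in the IAO basis, at B3LYP-D3(BJ)/def2-SVP. The two breaking bonds stand at a bond order of 0.25 for C1-S6 at the transition state and a bond order of 0.38 for C2-S6. Among the carbons of the diene the calculation has a bond order of 1.42 for C1-C3, a bond order of 1.34 for C7-C2 and a bond order of 1.44 for C3-C7.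

B: How far along is that, as a share of the whole change?

A: C1-S6 stands at 66% of its change in bond order, and C2-S6 stands at 53% of its change in bond order. On average the two breaking bonds stand at 60% of their change in bond order, with a synchronicity of 0.89 at the transition state. Along the path the bonds change in one stage. The blind forecast that the transition state would be central holds: the transition state is central.

B: What happens on sulfur meanwhile?

A: For S6 the calculation sets a charge of 1.90 e on S6 at the reactant end of the path beside a charge of 1.47 e on S6 at the transition state.

B: Now the energies. Where does the step end up?

A: Unless something else is named, an energy here is a free energy (harmonic, 1 atm) at ωB97M-V/def2-TZVP on geometries from B3LYP-D3(BJ)/def2-SVP in the gas phase, and a barrier is counted from the minimum at the reactant end of the path. The two ends of the step are separated by a reaction energy in free energy (harmonic, 1 atm) between the minima at the two ends of the path at ωB97M-V/def2-TZVP//B3LYP-D3(BJ)/def2-SVP in the gas phase that comes to 10.3 kcal/mol.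

B: Does a surrounding medium move the barrier?

A: Going from the gas phase to the SMD (solvation model based on density) continuum model of acetonitrile at B3LYP-D3(BJ)/def2-SVP, in electronic energy, raises the barrier, counted from the reactant at its lowest located minimum, by 1.3 kcal/mol. Going from the gas phase to the SMD (solvation model based on density) continuum model of toluene at B3LYP-D3(BJ)/def2-SVP, in electronic energy, moves the barrier, counted from the reactant at its lowest located minimum, by 0.7 kcal/mol, which counts as about the same.

B: And how high is the barrier across the methods?

A: On the geometries optimised at B3LYP-D3(BJ)/def2-SVP, the saddle point's and those of the minima on both sides, the barrier in free energy (harmonic, 1 atm) above the minimum at the reactant end of the path in the gas phase comes to 21.6 kcal/mol at B3LYP-D3(BJ)/def2-SVP, 27.6 kcal/mol at B3LYP-D3(BJ)/def2-TZVP, 31.3 kcal/mol at M06-2X/6-311+G(d,p), 33.1 kcal/mol at M06-2X/6-31G(d) and 37.3 kcal/mol at ωB97M-V/def2-TZVP. The blind forecast of 32.0 kcal/mol for the barrier in free energy (harmonic, 1 atm) above the minimum at the reactant end of the path at ωB97M-V/def2-TZVP//B3LYP-D3(BJ)/def2-SVP in the gas phase lies 5.3 kcal/mol under the calculated value.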